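The reaction `c1(c2ccccc2c(cc1)[C@@H]1[N:1](C[C@@H](SC2[C@H](C)[C@@H]3[C@@H]([C@H](O)C)C(=O)N3C=2C(=O)O)C1)CCC[CH2:7][Br:9])CN>>[C@H]1([N+:1]2([CH2:7]CCC2)C[C@@H](SC2[C@@H]([C@H]3N(C(=O)[C@@H]3[C@H](O)C)C=2C(=O)O)C)C1)c1ccc(CN)c2ccccc21.[Br-:9]` turns on two bonds: N1-C7 forms and C7-Br9 breaks. The reaction is a cyclisation in which an amine displaces bromide from its own chain.

On the left, N1 is a neutral nitrogen with three carbon neighbours and no hydrogen. Two of these neighbours belong to a ring, and one of the two bears a naphthalene group with an aminomethyl substituent. The third neighbour begins a chain of four methylene carbons, and the terminal carbon of that chain, C7, carries Br9. On the right, the product holds a new five-membered ring that shares one atom with the older ring, a formal positive charge on that shared atom, and a separate bromide anion. The sulfur-linked bicyclic part, with its carboxylic acid and hydroxyl group, is drawn unchanged on both sides.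

The drawings give connectivity alone; distances and energies have to come from the calculation. How far apart do N1 and C7 stand at the transition state, and how much bonding remains between C7 and Br9? What is the barrier, and where does the step finish?

On the bromine side, the geometry has C7-Br9 at 1.95 Å at the start of the path. For the new bond, the reference is an N1-C7 distance of 1.51 Å at the path's end. What does the saddle point look like? The computed structure has N1-C7 of length 1.98 Å and C7-Br9 at 2.55 Å at the saddle. Here, GFN2-xTB gave the Wiberg bond orders. The same structure carries an N1-C7 bond order of 0.36 at the saddle and a C7-Br9 bond order of 0.51.

For the energies, values are gas-phase free energy (298 K, 1 atm, low modes treated after Grimme), measured from the starting minimum, unless said otherwise. Behind both geometries and energies stands a neural network potential, OrbMol v2. The computed step has a barrier of 31.3 kcal/mol. It finishes with a 1.9 kcal/mol reaction energy, from one end of the path to the other, the products lying together as an ion pair. The path began from a single initial conformer. The potential approximates ωB97M-V in def2-TZVPD. The uphill reaction energy belongs to the gas phase. A polar solvent stabilises the ammonium and bromide ions, and there such a ring closure runs downhill.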